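On the left of `CC[S@H+:8][Si-:4](c1ccncc1)c1ccncc1>>CC[S:8][SiH:4](c1ccncc1)c1ccncc1`, two pyridine rings sit on the silicon atom Si4, while an ethyl group and the hydrogen H8 sit on the sulfur atom S8 bonded to it. As drawn, from left to right, this step is a shift of a hydrogen from sulfur to silicon in the Lewis adduct of a silylene with a single thiol molecule, the second half of the insertion into the S-H bond, computed in the gas phase. The reactant is drawn with separated formal charges, plus on S8 and minus on Si4, and the molecule as a whole is neutral. S8 has three neighbours in this structure: Si4, H8 and the methylene carbon of the ethyl group. Si4 also has three neighbours: S8 and one ring carbon from each pyridine. Each of these rings is joined to Si4 through the carbon opposite the ring nitrogen, and neither ring nitrogen carries a charge or a hydrogen. Si4 bears no hydrogen in the reactant. One bond breaks and one forms: S8-H8 breaks and Si4-H8 forms, as H8 passes from S8 to Si4. The product is drawn with no formal charge on any atom. Its S8 has two neighbours, Si4 and the methylene carbon of the ethyl group. Its Si4 has four neighbours: S8, the former H8 and the two ring carbons. The zero of every barrier is the reactant at its lowest located minimum; a solvent model enters by single points alone, on the geometries optimised in the gas phase; the level is B3LYP-D3(BJ)/def2-SVP throughout, and the kind of energy is electronic. For this step a barrier of 15.1 kcal/mol in the gas phase stands beside one of 19.0 kcal/mol in a conductor-like polarizable continuum model of acetonitrile; that makes a shift of +3.9 kcal/mol. Among the steps counted for the class, 141 in all, the same change of medium shifts the barrier by +3.7 kcal/mol in the median, and by +2.8 kcal/mol to +4.6 kcal/mol in eight of ten; this step is one of the counted; it lies within that span. When a further step of the class is taken up, the barrier in the conductor-like model of acetonitrile is estimated as the one in the gas phase plus 3.7 kcal/mol; the margin on that is 0.9 kcal/mol (so far does the span reach from its median); the margin speaks of the shift alone and leaves open whether the continuum model is right. On the present step 15.1 kcal/mol plus 3.7 kcal/mol comes out at 18.8 kcal/mol; the calculation in the conductor-like model of acetonitrile gives 19.0 kcal/mol, a distance of 0.2 kcal/mol, inside the margin; had nothing been added, 3.9 kcal/mol would lie between the two.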